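The reaction as drawn is `CC(=O)[C:10]1=[CH:1][C@:3]2(C(F)(F)F)[C:2](=O)[O:11][C@H:4]1[CH:9]=[CH:5]2>>O=[C:2]=[O:11].CC(=O)[c:10]1[cH:4][cH:9][cH:5][c:3](C(F)(F)F)[cH:1]1`. The step drawn here, read from left to right, is a retro-Diels-Alder loss of carbon dioxide from the bicyclic adduct of a 2-pyrone and an alkyne. C3 carries the trifluoromethyl group and is bonded to C2, the carbonyl carbon of a lactone. C4 carries one hydrogen and is bonded to O11, the ring oxygen of that lactone. C10, next to C4, bears the acetyl group, and C1, next to C3, bears one hydrogen. The reactant is a bicycle with C3 and C4 as its bridgeheads and three two-atom bridges between them: C2 and O11, C1 and C10, C5 and C9. Any two of these bridges, with the bridgeheads, make up a six-membered ring. The two carbon bridges are each drawn with a double bond, C1-C10 and C5-C9, and C5 and C9 each bear one hydrogen. Two bonds break in the step, C3-C2 and C4-O11, one at each end of the lactone bridge. O11-C2 rises to a double bond. C2, with its two oxygens, is the carbon dioxide on the product side. The remaining ring carbons C1, C3, C5, C9, C4 and C10 make up the benzene ring of an aryl ketone. In that ring C3-C5, C3-C1, C9-C4 and C4-C10 each gain double-bond character, while C5-C9 and C1-C10, drawn double in the reactant, are ring bonds. The two substituents stand in the product on ring carbons separated by C1 alone. The zero of every barrier is the reactant at its lowest located minimum; the structures are the gas-phase ones throughout, and a solvent model is laid on them in single-point calculations; all barriers rest on electronic energies from B3LYP-D3(BJ)/def2-SVP. The barrier of this step is 14.6 kcal/mol in the gas phase, 14.2 kcal/mol in a conductor-like polarizable continuum model of acetonitrile: a change of -0.4 kcal/mol. In the class as counted, 367 steps, the same change of medium shifts the barrier by -1.0 kcal/mol in the median, and by -1.8 kcal/mol to -0.2 kcal/mol in eight of ten; this step, itself counted, lies within that span. For a further step that belongs to this class, the barrier in the gas phase less 1.0 kcal/mol serves as the estimate of the one in the conductor-like model of acetonitrile, plus or minus 0.8 kcal/mol, the span's greatest distance from the median; that margin is on the change of medium alone; at 0.8 kcal/mol the margin is over half of the median's 1.0 kcal/mol: the rule says which way the barrier shifts rather than how far. On the present step 14.6 kcal/mol less 1.0 kcal/mol comes out at 13.6 kcal/mol; computed in the conductor-like model of acetonitrile, the barrier is 14.2 kcal/mol; the two lie 0.6 kcal/mol apart, inside the margin; the barrier in the gas phase, left as it is, lies 0.4 kcal/mol from the value computed in the conductor-like model of acetonitrile: nearer than the rule's estimate.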